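For the step `C1c2ccccc2[C@@H]([C@@]1(C1=CCc2c1cccc2)C[CH:9]=[CH2:7])O.[N+:6](#[C:1]c1ccc(cc1)F)[O-:5]>>c1cc([C:1]2=[N:6][O:5][C@@H:9]([CH2:7]2)C[C@@]2([C@@H](O)c3ccccc3C2)C2c3c(CC=2)cccc3)ccc1F`, how large is the barrier, and how long are C7-C1 and C9-O5 at the saddle?

The forecaster thought first that the two new bonds would form to unequal extents. It reasoned that the terminal carbon C7 would carry the larger orbital coefficient and that C7-C1 would therefore be the stronger contact. The forecaster expected C9-O5 to be noticeably longer than C7-C1 at the saddle. The forecaster judged that bending the nitrile oxide at C1 and at N6 would be the main distortion cost. The forecaster thought the para-fluoro group would be a weak perturbation, with slight inductive withdrawal offset by donation. It reasoned that an alkene bearing only an alkyl substituent would get no strong frontier orbital help. The forecaster assumed that the branching near C9 would add a small cost and that the methylene spacer would soften it. The forecaster argued that the hydroxyl group and the aromatic rings of the substrate could bind the nitrile oxide. It expected part of that binding to be lost at the transition state unless the contacts persisted.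

As drawn, C7 is the terminal methylene carbon of the allyl arm and C9 is its neighbour, while C1, N6 and O5 are the carbon, nitrogen and oxygen of the nitrile oxide. In the product C7 is bonded to C1 and C9 to O5, so a new ring closes through N6.

Read left to right, the step is a cycloaddition of a nitrile oxide to a terminal alkene.

Both geometries and energies were computed with OrbMol v2, which is a neural network potential. The potential imitates ωB97M-V/def2-TZVPD. Energies and geometries both carry a correction from a small network taught on related steps at the potential's target DFT level.

Energies are gas-phase electronic energy, measured from the complex of both partners.

How high is the climb? The calculation gives a barrier that comes to 19.3 kcal/mol. The barrier starts from one conformer and arrangement of the partners, and a lower one may exist.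

The blind guess of 13.0 kcal/mol for the barrier lay 6.3 kcal/mol too low.

For the step as a whole, the same calculation adds an energy change of -44.8 kcal/mol between the minima at either end.

Now the geometry. GFN2-xTB supplied the Wiberg bond orders and the charges. Within the reacting partners, the transition state shows a bond order of 1.69 for C7-C9 in the transition structure, a bond order of 2.06 for C1-N6 and a bond order of 1.39 for N6-O5. Between the partners, the substrate has given up electron density at the transition state, and the fluorophenyl nitrile oxide has taken up electron density at the transition state.

On the carbon-carbon side, the product shows C7-C1 measuring 1.50 Å at the product end of the path. The transition state has a bond order of 0.26 for C7-C1 at the saddle point and a C7-C1 distance of 2.19 Å at the saddle point.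

The forecast of 2.22 Å for C7-C1 was 0.03 Å too long.

On the carbon-oxygen side, the product shows C9-O5 at 1.45 Å at the product end of the path. The transition state has a bond order of 0.17 for C9-O5 in the transition state and a C9-O5 distance of 2.30 Å at the transition state.

The guess of 2.42 Å for C9-O5 proved 0.12 Å too long.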